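Question: for the reaction `COC(=O)[N-:3]/[N+:1](C)=[N:8]/C.N#C[C:7](C#N)=[CH2:2]>>COC(=O)[N:3]1[N:1](C)[N:8](C)[CH2:2][C:7]1(C#N)C#N`, how far along its path does the saddle point lie, and where does that place this step among the steps of its class?

Answer: two bonds have to be made, N8-C2 and N3-C7. Two drawn double bonds give way to them: N8-N1 drops to a single bond, and C2-C7 drops to a single bond. Every atom of the two reactants stays in the product. As drawn, from left to right, this step is a 1,3-dipolar cycloaddition of an azimine to an alkene.

The azimine is a chain of three nitrogens, with N3 joined to N1 and N1 joined to N8. N3 is one end of that chain; it bears the formal negative charge and carries a methoxycarbonyl group. N1 is the middle atom; it bears the formal positive charge and carries a methyl group. N8 is the other end; it carries a methyl group of its own and is drawn with a double bond to N1. The alkene has two different carbons. C2 is a methylene end with two hydrogens and no other group. C7 holds no hydrogen and carries two cyano groups.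

The ends of the nitrogen chain meet the two ends of the alkene: N8, with its methyl group, takes the methylene end C2, and N3, with its methoxycarbonyl group, takes C7, with its two cyano groups.

The product `COC(=O)[N:3]1[N:1](C)[N:8](C)[CH2:2][C:7]1(C#N)C#N` is a five-membered ring of three nitrogens and two carbons. Going round it, N3 is joined to N1, N1 to N8, N8 to C2, C2 to C7, and C7 back to N3. N1 now has three single bonds, to N3, to N8 and to its methyl group. N8 also has three single bonds, to N1, to C2 and to its methyl group. C2 is bonded to N8, C7 and two hydrogens, and C7 to N3, C2 and the two cyano carbons. The product is drawn with no formal charge on any atom. Energies are electronic, at B3LYP-D3(BJ)/def2-SVP in the gas phase, counted from the complex of the two partners; how far a bond has come means the share made of its change in Wiberg bond order between the path's two ends. 9.9 kcal/mol up to the saddle point, -16.6 kcal/mol from end to end of the path. The saddle point has N8-C2 at 1.88 Å (bond order 0.52) and N3-C7 at 2.47 Å (bond order 0.15). On the mean the two forming bonds have come 33% of their way at the saddle point; the 45 steps of its class computed alike show a median of 39%, eight of ten between 35% and 41%: this step lies under the lower end of that span. Of these steps the half with a reaction energy of -26.9 kcal/mol or under has its saddle points at a median of 38%, the other half at 40%: in this class the bonds have come less far at the saddle points of the more downhill steps; this step is of the less downhill half. Beside two other classes computed alike, from the most downhill on, each with its median reaction energy and the median of how far the bonds have come at its saddle points: an allylboration of an aldehyde, 67 steps: -36.4 kcal/mol, 38%; this step's class, 45 steps: -26.9 kcal/mol, 39%; an azide-tetrazole ring closure, 382 steps: +0.9 kcal/mol, 36%. On a next step of this step's class allow for 4 points to either side of the class's median: eight of ten or more of its steps lie within that; less far the more downhill that next step is. At the more reliable ωB97M-V/def2-TZVP the median reaction energy for the azide-tetrazole ring closure would be about -5 kcal/mol in place of +0.9 kcal/mol, so over half of the steps counted for it are downhill, not uphill.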